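The ring of atoms in which the bonds change can be picked out of the reaction as drawn: `C[C:2](C)=[N+:6]=[N-:8].C[N:5]=[CH2:9]>>C[C:2]1(C)[N:6]=[N:8][N:5](C)[CH2:9]1`. The step drawn here, read from left to right, is a 1,3-dipolar cycloaddition of a diazo compound to an imine.

At the saddle point the reacting atoms C2, N6, N8, N5 and C9 form a ring of five atoms. Three of them belong to the diazo compound `C[C:2](C)=[N+:6]=[N-:8]` and two to the imine `C[N:5]=[CH2:9]`. In the diazo compound the chain runs C2, N6, N8. C2 carries two methyl groups and a double bond to N6. N6 bears a formal positive charge and another double bond, this one to N8. N8 stands at the end of the chain and bears a formal negative charge. In the imine, C9 is a methylene end with a double bond to N5, and N5 carries one methyl group. Those three methyl groups and the two hydrogens on C9 are all that sits on the reacting atoms beyond the chain and the imine bond.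

The two outer atoms of the diazo chain each meet one atom of the imine: C2 meets the carbon C9, and N8 meets the nitrogen N5. Two bonds form, the carbon-carbon bond C2-C9 and the nitrogen-nitrogen bond N8-N5. C2-N6 drops to a single bond. C9-N5 drops to a single bond. The drawing has a double bond between N6 and N8 on both sides of the arrow.

The product `C[N:5]1[CH2:9][C:2](C)(C)[N:6]=[N:8]1` is a neutral ring of five atoms as drawn, and its new links are the bonds from C2 to C9 and from N8 to N5. C2 now bears its two methyl groups between N6 and C9, and N5 bears its methyl group between C9 and N8.

In this class two molecules meet at the saddle point; level, geometries and harmonic frequencies: B3LYP-D3(BJ)/def2-SVP; ideal gases, 298.15 K, 1 atm each; barriers count from the separated molecules. From electronic to Gibbs free energy a barrier adds three changes: zero-point energy, thermal enthalpy, and entropy times minus the temperature. In electronic energy 11.5 kcal/mol, in free energy 25.6 kcal/mol: this reaction's correction comes to +14.1 kcal/mol. The entropy term alone comes to +13.4 kcal/mol: at the saddle point two molecules move as one unit, and free motion has turned into vibration. In the 54 reactions counted for this class the median correction is +14.7 kcal/mol, four in five from +13.8 kcal/mol to +15.8 kcal/mol; here it lies inside that range. A margin of 1.1 kcal/mol around the electronic barrier plus 14.7 kcal/mol took in at least four in five of these reactions: keep it for a further reaction. For this reaction the sum is 26.2 kcal/mol, the computed barrier 25.6 kcal/mol: a gap of 0.6 kcal/mol, inside the margin.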